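`COC[S:1]C.Fc1ccc([C:7](=[O:6])[O:9][OH:2])cc1`

S1 carries a methyl group on one side and a methoxymethyl group on the other, and the ether oxygen of that arm stands one methylene away from S1. The other partner is a peroxy acid. C7 is its carbonyl carbon, holding the doubly bonded O6, the singly bonded O9 and a benzene ring with a fluorine para to C7. O9 is bonded to O2, and O2 carries H2, the one hydrogen on an oxygen anywhere in the two reactants. Written out, the step is `COC[S:1]C.Fc1ccc([C:7](=[O:6])[O:9][OH:2])cc1>>COC[S@@:1](C)=[O:2].Fc1ccc([C:7]([OH:6])=[O:9])cc1`.

Now go through it atom by atom, left side against right. S1 has no oxygen on the left and carries O2 on the right, so S1-O2 forms and the sulfide becomes a sulfoxide. Methyl, methoxymethyl and O2 all stand on S1 in that product, and the drawing gives S1 one definite configuration, one of two mirror forms. O2 is bonded to O9 on the left and is gone from it on the right, so O2-O9 breaks. On the right O2 has no hydrogen, so O2-H2 breaks. The former H2 stands on O6 in the product acid, so H2-O6 forms.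

That leaves the carboxyl end. In the peroxy acid the atoms H2, O2, O9, C7 and O6 make one unbroken row of bonds, and H2 ends up on O6, the other end of that row. O9-C7 rises to a double bond, and C7-O6 drops to a single bond. So O9 is the carbonyl oxygen of the product acid and O6 its hydroxyl oxygen, the two roles swapped. Tally: two bonds form, two break, two change order. The methyl group, the methoxymethyl arm, the benzene ring and the fluorine are simply carried along as drawn.

How high is the saddle point of this step?

Each number in a solvent rests on single points at the gas-phase geometries, in electronic energy at B3LYP-D3(BJ)/def2-SVP, and is set against the gas phase; the barrier is counted from the complex of the two partners; up to 0.5 kcal/mol counts as about the same. For this step the calculation finds a barrier of 14.7 kcal/mol in the gas phase. With the conductor-like model, acetonitrile lowers the barrier by 4.2 kcal/mol; toluene lowers it by 2.2 kcal/mol. With SMD, acetonitrile lowers the barrier by 3.2 kcal/mol; toluene lowers it by 1.6 kcal/mol. For acetonitrile SMD leaves the barrier 1.0 kcal/mol above the conductor-like model's, the larger of the two gaps between the models. Charges are IAO charges. The named atoms are the sulfur S1, the peroxy oxygens O2 and O9, the hydrogen H2, the carbonyl carbon C7 and the carbonyl oxygen O6 as drawn: S1-O2 forms, H2-O6 forms, O2-H2 breaks, O2-O9 breaks, O9-C7 rises to a double bond and C7-O6 drops to a single bond. The named atoms bear 0.59 e more charge, whatever its sign, at the transition state than at the reactant end of the path. Of every 100 steps computed alike whose named atoms bear over 0.10 e more charge, signs aside, at the transition state, acetonitrile in the conductor-like model lowers the barrier in 62, leaves it about the same in 21 and raises it in 17: this step is one of the 62 with the lower barrier; in SMD acetonitrile lowers this step's barrier.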